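Seeing `n1nc(n[nH]1)-c1c(cccc1)-c1ccc(CN2c3c(cccc3)CC[C@H](C2=O)[N:6](CCC[CH2:7][Br:8])CCC(C)(C)N)cc1>>[N+:6]1(CCC(C)(C)N)([C@@H]2CCc3c(cccc3)N(Cc3ccc(cc3)-c3ccccc3-c3n[nH]nn3)C2=O)CCC[CH2:7]1.[Br-:8]`, the forecaster reasoned that two neutral centres would become a separated cation and anion. Read left to right, the step is a cyclisation in which an amine drives out bromide from its own chain. In the reactant N6 is a neutral tertiary amine nitrogen, and Br8 sits on C7 at the end of the four-carbon arm. In the product N6 carries a formal positive charge, C7 is a ring member, and Br8 stands apart as bromide. So N6-C7 forms and C7-Br8 breaks.

What does that closure cost? The forecaster judged that separating charge should be costly. It reasoned that the tether would allow a reasonably good backside approach. It thought the angle at C7 would bend somewhat from linear. The forecaster argued that the two carbon groups on N6 would raise the barrier somewhat. The forecaster expected the lactam carbonyl next to the ring carbon to draw electron density away and to weaken N6 as a nucleophile. What pulls the other way? The forecaster reasoned that bromide should be a good leaving group and that primary C7 should be easy to reach. The forecaster inferred a figure for the barrier from that balance.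

And the two bonds at the transition state? The forecaster thought the need to separate charge would stretch C7-Br8 beyond its normal length. It reasoned that N6-C7 should be fairly advanced and that the ring constraint should keep it slightly longer than a normal bond.

Each of these claims now needs a number. Behind both geometries and energies stands OrbMol v2, a neural network potential. One convention comes with them: barriers count from the reactant-side minimum, in gas-phase electronic energy, unless noted.

How high is the climb? The computation finds a 20.4 kcal/mol barrier. The blind forecast of 24.0 kcal/mol for the barrier was 3.6 kcal/mol too high. What separates the two sides of the step? Between them stands a reaction energy of 1.4 kcal/mol, between the path's two minima, where the products remain together as an ion pair. A single initial conformer stands behind the barrier.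

How far have the two bonds changed at the saddle point? Here GFN2-xTB gave the Wiberg bond orders. The optimised structure carries an N6-C7 bond order of 0.29 in the transition structure and a C7-Br8 bond order of 0.55.

That leaves the distances, each of which needs a reference. For the new bond, the product has N6-C7 at 1.54 Å at the product end of the path, and the saddle point has N6-C7 of length 2.15 Å at the saddle point. The forecast of 2.03 Å for N6-C7 proved 0.12 Å too short. For the bond to bromine, the reactant has C7-Br8 of length 1.97 Å at the reactant end, and the saddle point has C7-Br8 at 2.52 Å at the saddle point. The guess of 2.58 Å for C7-Br8 was 0.06 Å too long. The potential approximates ωB97M-V/def2-TZVPD. The reaction energy is uphill only because nothing solvates the ions in the gas phase: in a polar solvent such a ring closure runs downhill, to the ammonium salt.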